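Let me walk you through this case, and begin with what the forecaster could see. It had the two drawn structures, the list of bonds that change, and the name of the method and the medium. It had no energy, no length and no bond order from any calculation. You are in the same position for the next minute, so look at the reactant `C=[CH:2][C:8](C)(OC[CH:6]=[O:7])[OH:9]` and the product `C=[CH:2][CH:6](CO[C:8](C)=[O:9])[OH:7]`.

What has to happen? The vinyl carbon C2 leaves C8 and attaches to the aldehyde carbon C6: C8-C2 breaks and C6-C2 forms. The hydroxyl hydrogen H9 changes oxygens: O9-H9 breaks and O7-H9 forms. In the drawing C8-O9 rises to a double bond and C6-O7 drops to a single bond. The six reacting atoms form one ring at the saddle point.

How did the forecaster get from there to a barrier? The forecaster reasoned that turning a hemiketal and an aldehyde into an ester and an alcohol should release energy. It thought that a neutral group transfer tied to a proton relay would cost bonding at the saddle point. The forecaster concluded that the barrier would be large, and it reasoned that the energy released would temper it.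

And the geometry? The forecaster expected carbon transfers of this type to be tight, so it guessed a stretched but still compact C8-C2. The proton was expected to lie roughly midway between the two oxygens, and O7-H9 was guessed accordingly. The forecaster judged that the saddle point would be central.

Now you can turn to the optimised saddle point itself, starting with the carbon that departs. The breaking bond starts from a C8-C2 distance of 1.53 Å at the reactant end of the path and arrives at a C8-C2 distance of 1.82 Å at the transition state. On this length, the forecast of 1.95 Å for C8-C2 was 0.13 Å too long, which counts as a hit. The new carbon-carbon bond shows a C6-C2 distance of 1.80 Å.

Where is the proton? The calculation places it with an O9-H9 distance of 1.15 Å and an O7-H9 distance of 1.26 Å. The forecast of 1.30 Å for O7-H9 was 0.04 Å too long, which counts as a hit. The motion across the top has a single imaginary frequency of 1175i cm-1, and in it O7-H9 makes up 52% of the stretching of the four forming and breaking bonds in the imaginary mode, while O9-H9 makes up 44% of the stretching of the four forming and breaking bonds in the imaginary mode.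

How far has each bond come? A word on terms is needed here: by bond order is meant the Wiberg bond order in the IAO basis, by charge the IAO charge, at B3LYP-D3(BJ)/def2-SVP. For the two carbon-carbon bonds, C6-C2 has made 62% of its change in bond order at the transition state, and C8-C2 has made 40% of its change in bond order. For the proton, at the transition state, O7-H9 and O9-H9 are about equally far along. Over the whole set, on average the four forming and breaking bonds stand at 47% of their change in bond order at the transition state. As to the look of the saddle point, the blind forecast that the transition state would be central holds: the saddle point is central.

That leaves the height, and you need the convention for it: the level is M06-2X/def2-TZVP//B3LYP-D3(BJ)/def2-SVP in the gas phase and the energies are given in electronic energy, unless something else is named; a barrier is counted from the minimum at the reactant end of the path. The step ends with a -20.2 kcal/mol reaction energy in electronic energy between the minima at the two ends of the path at M06-2X/def2-TZVP//B3LYP-D3(BJ)/def2-SVP in the gas phase. The climb is computed as a barrier in electronic energy above the minimum at the reactant end of the path at M06-2X/def2-TZVP//B3LYP-D3(BJ)/def2-SVP in the gas phase that comes to 46.4 kcal/mol. Against that number, the blind forecast of 32.0 kcal/mol for the barrier in electronic energy above the minimum at the reactant end of the path at M06-2X/def2-TZVP//B3LYP-D3(BJ)/def2-SVP in the gas phase was 14.4 kcal/mol too low.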